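At the reactant end of the path no bond has started to change. Trust only the drawing here: `FC(F)(F)O/[CH:4]=[CH:7]/[CH2:9][N:5]=[N+:6]=[N-:2]>>FC(F)(F)O[C@@H:4]([N:2]=[N+:6]=[N-:5])[CH:7]=[CH2:9]`.

Read the left side atom by atom. C4 carries the trifluoromethoxy group through its oxygen and is joined by a double bond to C7. C7 is joined to the methylene carbon C9. C9 holds the azide chain at N5, and the chain runs on through N6 to the terminal N2. Now the right side. C4 keeps the same oxygen but also carries N2, and the chain runs from N2 through N6 to N5, whose end stands free. C9 is now a terminal methylene, double-bonded to C7.

One bond forms and one breaks. N2-C4 forms. N5-C9 breaks. C7-C4 drops to a single bond, and C9-C7 rises to a double bond. The chain keeps its three nitrogens in the same sequence, turned end for end.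

The step drawn here, read from left to right, is a [3,3]-sigmatropic shift of an allylic azide (Winstein rearrangement).

A drawing gives the bonds that change; the energies and the distances have to come from the calculation. The level is B3LYP-D3(BJ)/def2-SVP in the gas phase and the energies are given in electronic energy, unless something else is named; a barrier is counted from the minimum at the reactant end of the path. By bond order is meant the Wiberg bond order in the IAO basis, by charge the IAO charge.

Take N2-C4 and N5-C9: where do they stand partway along? At 50% of the stretch of the path in which the bonds change the electronic energy at B3LYP-D3(BJ)/def2-SVP in the gas phase is 25.4 kcal/mol above the minimum at the reactant end of the path, with N2-C4 at 2.14 Å (bond order 0.31), N5-C9 at 2.12 Å (0.36).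

Where, then, does the transition state lie? The transition state lies at 53% of the stretch of the path in which the bonds change.

How high is that top? The climb comes out as a 25.5 kcal/mol barrier in electronic energy above the minimum at the reactant end of the path at B3LYP-D3(BJ)/def2-SVP in the gas phase. Beside it stands a 28.1 kcal/mol barrier in electronic energy above the minimum at the reactant end of the path at ωB97M-V/def2-TZVP//B3LYP-D3(BJ)/def2-SVP in the gas phase.

How far have N2-C4 and N5-C9 changed at that top? The two forming and breaking bonds have made 52% of their change in bond order at the transition state, on average: by that measure (under 40% early, over 60% late) it is central; where it lies on the way, in per cent of the stretch, is another measure.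

And which of the pair has moved further there? At the transition state, N5-C9 is further along than N2-C4.

The path has a single stage.

Do the two bonds change together, or one after the other? Along the path N2-C4 lags behind N5-C9.

Can that claim be pinned to a place on the path? N5-C9 reaches half of its change at 41% of the stretch of the path in which the bonds change, and N2-C4 reaches half of its change at 64% of that stretch.

What remains of N5-C9, and what has N2-C4 become, toward the close of the stretch? At 99% of the stretch of the path in which the bonds change the electronic energy at B3LYP-D3(BJ)/def2-SVP in the gas phase is 10.5 kcal/mol above the minimum at the reactant end of the path, with N2-C4 at 1.54 Å (bond order 0.87), N5-C9 at 2.68 Å (0.03).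

At 99% of that stretch the path is not yet at its end: the energy there lies 8.3 kcal/mol above the minimum at the product end of the path. The step has a reaction energy of 2.2 kcal/mol in electronic energy between the minima at the two ends of the path at B3LYP-D3(BJ)/def2-SVP in the gas phase.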